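Which bonds have to be made and broken in `[N-:4]=[N+:9]=[O:3].CC(=O)[C:5]1=[CH:2]CCCC1>>CC(=O)[C@:5]12CCCC[C@H:2]1[N:4]=[N:9][O:3]2`, and what barrier does this step carry?

As drawn, from left to right, this step is a 1,3-dipolar cycloaddition of nitrous oxide to an alkene.

Two bonds form, O3-C5 and N4-C2, and no bond breaks as drawn. O3-N9 drops to a single bond, and C5-C2 drops to a single bond. N4-N9 is drawn as a double bond on both sides of the arrow, so the drawing gives it no change.

Now take the two molecules in turn. Nitrous oxide is a chain of three atoms, with N9 in the middle and N4 and O3 at the ends. As drawn, N9 is doubly bonded to each end atom, N4 carries a formal negative charge and N9 a formal positive charge. The other molecule is a six-membered carbon ring with a double bond between C5 and C2. C5 bears an acetyl group, attached through its carbonyl carbon, and has no hydrogen. C2 bears one hydrogen. Four methylene groups complete the ring, and one of them is attached to each of C5 and C2.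

The product holds a new ring of five atoms, made up of C5, O3, N9, N4 and C2, which shares C5 and C2 with the six-membered carbon ring. C5 now bears O3, the acetyl group and two ring carbons, while C2 bears N4, its hydrogen and two ring carbons. Both are drawn as stereocentres, and N4 and N9 carry no formal charge.

Gas phase, electronic energies, barriers from the separated molecules; the geometries come from B3LYP-D3(BJ)/def2-SVP. The barrier of this step: 25.2 kcal/mol at B3LYP-D3(BJ)/def2-SVP; 30.8 kcal/mol at ωB97M-V/def2-TZVP; the move, +5.6 kcal/mol. Of its class 75 steps are computed alike: for them that move has a median of +4.9 kcal/mol, and eight of ten lie between +3.8 kcal/mol and +5.8 kcal/mol: this step lies inside that span. For a next step of this class computed alike: add the class's median to the barrier at B3LYP-D3(BJ)/def2-SVP and allow for 1.1 kcal/mol: so near the sum came to the barrier at ωB97M-V/def2-TZVP in eight of ten or more of these steps. For this step too the sum came within the allowance: 30.1 kcal/mol, 0.7 kcal/mol from its barrier at ωB97M-V/def2-TZVP.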